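In `CCOC(=O)[C:3](COC/[CH:9]=[CH:7]/[CH:4]=[CH2:5])=[CH2:8]>>CCOC(=O)[C@:3]12COC[C@H:9]1[CH:7]=[CH:4][CH2:5][CH2:8]2`, C3 bears an ethyl ester group and a methylene group, which is joined through an ether oxygen to a second methylene group on C9. As drawn, from left to right, this step is an intramolecular Diels-Alder reaction.

The reactant is an open-chain ether. One arm of its oxygen carries a conjugated diene, with the double bonds C7-C9 and C5-C4 linked through C4-C7; the other arm carries the double bond C8-C3. C5 and C8 are both terminal methylene carbons, C9 bears one hydrogen and the tether, and C3 bears no hydrogen. The product is a bicyclic ester and ether. Its six-membered carbocycle runs through C3, C8, C5, C4, C7 and C9, and it shares the bond C9-C3 with a five-membered ring that holds the ether oxygen and the two tether methylene groups. Two bonds form: C5-C8 joins the two methylene ends, and C9-C3 joins the two tether-bearing carbons. C5-C4, C7-C9 and C8-C3 each drop to a single bond, and C4-C7 rises to a double bond, the one double bond of the new carbocycle. In the product, C3 is bonded to the ester carbon, C8, C9 and a tether carbon.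

Electronic energies in the gas phase are used throughout; each reaction energy is taken between the reactant and the product, each at its lowest located minimum; only the level of the energy changes: the geometries are those of B3LYP-D3(BJ)/def2-SVP. For this step the calculation gives a reaction energy of -34.9 kcal/mol at B3LYP-D3(BJ)/def2-SVP and of -38.9 kcal/mol at ωB97M-V/def2-TZVP: a shift of -4.0 kcal/mol. In this class, with 360 steps counted, the same change of level shifts the reaction energy by -3.7 kcal/mol in the median, by -4.9 kcal/mol to -2.0 kcal/mol in eight of ten; among those counted, this step lies inside that span. For a further step in this class, the estimate of the reaction energy at ωB97M-V/def2-TZVP is the value at B3LYP-D3(BJ)/def2-SVP less 3.7 kcal/mol, with a margin of 1.7 kcal/mol, that span's farthest reach from its median; the margin tells how well the one level can stand in for the other in this class, not how accurate either is. Applied to this step, the rule turns -34.9 kcal/mol into -38.6 kcal/mol (less 3.7 kcal/mol), against -38.9 kcal/mol at ωB97M-V/def2-TZVP, 0.3 kcal/mol away, inside the margin.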